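`COC(=O)O[C:3]1=[CH:8][CH2:5][N:9]=[N:7][C@H:1]1C`

What does swapping the ethyl group on C3 for a methoxycarbonyloxy group do to the loss of dinitrogen from this ring?

Start with the two rings as drawn, `COC(=O)O[C:3]1=[CH:8][CH2:5][N:9]=[N:7][C@H:1]1C` and `CC[C:3]1=[CH:8][CH2:5][N:9]=[N:7][C@@H:1]1C`. Each is a six-membered ring holding two nitrogens, N7 and N9, joined by a double bond. C1 carries a methyl group and is bonded to N7, while C5 is a methylene bonded to N9. C3 and C8 share the ring double bond, and the group we are changing sits on C3, a neighbour of C1. In the step, C1-N7 and C5-N9 break, C3-C1 and C5-C8 each rise to a double bond, N7-N9 rises to a triple bond, and C8-C3 drops to a single bond. The changed group therefore sits on an atom that keeps its three neighbours while both of its ring bonds change order.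

Before any numbers, the forecaster reasoned that the ethyl group would do no more than slightly stabilise the alkene it sits on. The forecaster argued that the oxygen of the methoxycarbonyloxy group would feed a lone pair into that alkene, while the attached ester should pull inductively. It reasoned that the net donation would be moderate. The forecaster thought that the developing diene would accept this donation better than the ring alkene of the reactant. It expected the group's place on the central carbon of that diene to limit the benefit. The forecaster expected the methoxycarbonyloxy member to have the lower barrier, and it guessed how wide the gap would be.

In the calculation, the level is ωB97M-V/def2-TZVP//B3LYP-D3(BJ)/def2-SVP in the gas phase and the energies are given in electronic energy, unless something else is named; a barrier is counted from the reactant at its lowest located minimum. The blind forecast that the methoxycarbonyloxy member would have the lower barrier holds: the barrier in electronic energy above the reactant at its lowest located minimum at ωB97M-V/def2-TZVP//B3LYP-D3(BJ)/def2-SVP in the gas phase for the ethyl member, 12.5 kcal/mol, is higher than that for the methoxycarbonyloxy member, 11.4 kcal/mol. As for the size of the difference, the blind forecast of 1.5 kcal/mol for the gap by which the methoxycarbonyloxy member would lie below the other, both barriers taken in electronic energy above the reactant at its lowest located minimum at ωB97M-V/def2-TZVP//B3LYP-D3(BJ)/def2-SVP in the gas phase, came out 0.4 kcal/mol too large, which counts as a hit. Read from one member to the other, the barrier in electronic energy above the reactant at its lowest located minimum at ωB97M-V/def2-TZVP//B3LYP-D3(BJ)/def2-SVP in the gas phase of the ethyl member lies 1.1 kcal/mol above that of the methoxycarbonyloxy member.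

Now the two transition states. The group on C3 stands next to C1, with C8 between it and C5. The bond to ask about next is C1-N7, and then C5-N9. Charges are IAO charges and bond orders are Wiberg bond orders in the IAO basis, at B3LYP-D3(BJ)/def2-SVP. The transition state is early in both members. Putting a ruler on the two carbon-nitrogen bonds of the methoxycarbonyloxy member, we find that C1-N7 at the transition state of the methoxycarbonyloxy member, 1.87 Å, is longer than C5-N9, 1.78 Å. The ethyl member has its own pair of distances: C5-N9 at the transition state of the ethyl member, 1.81 Å, is shorter than C1-N7, 1.85 Å. In terms of progress, C1-N7 and C5-N9 are about equally far along at the transition state of the ethyl member.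

Set side by side, the two members are about the same in the C5-N9 distance, the C1-N7 distance, the charge on C5, the charge on C1, the charge on N7 and the charge on N9, all at the transition state.

Where the step ends, with the diene and dinitrogen apart, the reaction energy in electronic energy between the separate, relaxed molecules of the two sides at ωB97M-V/def2-TZVP//B3LYP-D3(BJ)/def2-SVP in the gas phase for the methoxycarbonyloxy member, -37.3 kcal/mol, is lower than that for the ethyl member, -35.4 kcal/mol. Finally, on the geometry's own level, the barrier in electronic energy above the reactant at its lowest located minimum at B3LYP-D3(BJ)/def2-SVP in the gas phase for the methoxycarbonyloxy member, 8.1 kcal/mol, is lower than that for the ethyl member, 9.4 kcal/mol.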